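`CC(C)/[CH:4]=[S+:8]/[O-:9].C1CC([CH:6]=[CH2:7])C1>>CC(C)[C@@H:4]1[S:8][O:9][C@H:6](C2CCC2)[CH2:7]1`

`CC(C)/[CH:4]=[S+:8]/[O-:9].Fc1ccccc1[CH:6]=[CH2:7]>>CC(C)[C@@H:4]1[S:8][O:9][C@H:6](c2ccccc2F)[CH2:7]1`

One class holds both reactions shown: taken from left to right as drawn, either one is a 1,3-dipolar cycloaddition of a sulfine (a thiocarbonyl oxide) to an alkene.

Both the cyclobutyl member and the 2-fluorophenyl member start from one and the same sulfine on the left-hand side. Its carbon C4 carries an isopropyl group and a hydrogen and is double-bonded to S8, and S8 carries O9; the drawing puts a positive formal charge on S8 and a negative one on O9. The second molecule on the left is a terminal alkene, with its double bond between C6 and C7. C7 is the bare methylene end, and C6 carries one hydrogen and the group that differs. On the right-hand side each member has one product, a saturated five-membered ring of C4, S8, O9, C6 and C7. Two new bonds close that ring: C4-C7 forms between the sulfine carbon and the methylene end, and O9-C6 forms between the oxygen and the substituted alkene carbon. C4-S8 drops to a single bond, C7-C6 drops to a single bond, and the formal charges are gone. The one changed group is the substituent on C6. In the cyclobutyl member it is a four-membered carbon ring, joined to C6 through one ring carbon. In the 2-fluorophenyl member it is a benzene ring, joined to C6 through one ring carbon, with fluorine on the neighbouring ring carbon. On both sides the group stands directly on C6, an atom whose bonds change: on an alkene carbon at the left, on the ring carbon bonded to O9 at the right.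

A difference of 1.0 kcal/mol or less is too close to call; above that, the lower reaction energy is the more negative or less positive one; what is compared throughout is the electronic reaction energy at B3LYP-D3(BJ)/def2-SVP; for both members the reaction energy is taken between the separate, relaxed molecules of the two sides, right-hand side less left-hand side; the structures of reactants and products were optimised once, in the gas phase, and both media use them.

For the reaction energy in the gas phase the calculation returns -47.9 kcal/mol for the cyclobutyl member and -44.4 kcal/mol for the 2-fluorophenyl member, so that the cyclobutyl member lies 3.5 kcal/mol lower.

In a conductor-like polarizable continuum model of toluene the reaction energy of the cyclobutyl member is -46.1 kcal/mol and that of the 2-fluorophenyl member -42.1 kcal/mol, so that the cyclobutyl member lies 4.0 kcal/mol lower.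

The 2-fluorophenyl member's reaction energy less the cyclobutyl member's equals the energy of an exchange on paper, in which the 2-fluorophenyl member's reaction runs forwards and the cyclobutyl member's backwards.

As the medium changes, the cyclobutyl member's reaction energy shifts by +1.8 kcal/mol, the 2-fluorophenyl member's by +2.3 kcal/mol; the difference reads +3.5 kcal/mol in the gas phase and +4.0 kcal/mol in the conductor-like model of toluene and so changes by 0.5 kcal/mol.

From 376 reactions of this class 480 pairs were formed and counted: by size, reaction energies shift by 1.8 kcal/mol in the median and differences change by 0.3 kcal/mol; eight in ten differences change by no more than 0.5 kcal/mol; ranking is possible in the gas phase for 374 pairs: in the conductor-like model of toluene the ranking comes out the same in 364, opposite in none, too close to call in 10; that count includes this pair.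

If a further pair from the class is to be judged, take the difference in the conductor-like model of toluene to be its value in the gas phase: within 0.5 kcal/mol of that value eight times out of ten; the lower member stays the lower in 364 of 374 pairs that can be ranked; one reaction energy alone shifts by 1.8 kcal/mol in the median, at least double the 0.3 kcal/mol of a difference; agreement between the two settings is counted; the accuracy of the continuum model is a separate matter.

For this pair the rule is off by 0.5 kcal/mol, a miss within the 0.5 kcal/mol that covers eight pairs in ten; the ranking is the same both times: the cyclobutyl member lies lower in the gas phase and in the conductor-like model of toluene.

How often such an estimate holds was counted on some computed cases of the class; for further cases it may hold less often.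

Oxidised sulfur needs a larger basis than def2-SVP. The gas-phase reaction energies are better taken from ωB97M-V/def2-TZVP, which on the same geometries gives -39.0 kcal/mol for the cyclobutyl member and -36.7 kcal/mol for the 2-fluorophenyl member.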